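`CC[N-:5]/[N+:4](C)=[N:9]/C.FC(F)(F)[C:6]#[CH:8]>>CC[N:5]1[N:4](C)[N:9](C)[C:6](C(F)(F)F)=[CH:8]1`

`CC[N-:5]/[N+:4](C)=[N:9]/C.Cl[C:6]#[CH:8]>>CC[N:5]1[N:4](C)[N:9](C)[C:6](Cl)=[CH:8]1`

One class holds both reactions shown: taken from left to right as drawn, either one is a 1,3-dipolar cycloaddition of an azimine to an alkyne.

The single change between the two structures is one group: a trifluoromethyl group in the trifluoromethyl member, a chloro group in the chloro member. The left-hand side of each reaction holds two separate molecules. One is the azimine `CC[N-:5]/[N+:4](C)=[N:9]/C`, identical in both members, an open chain N5, N4, N9 with an ethyl group on N5 and methyl groups on N4 and N9, a negative formal charge on N5 and a positive one on N4. The other is a terminal alkyne, `FC(F)(F)[C:6]#[CH:8]` in the trifluoromethyl member and `Cl[C:6]#[CH:8]` in the chloro member. The right-hand side holds one molecule, `CC[N:5]1[N:4](C)[N:9](C)[C:6](C(F)(F)F)=[CH:8]1` and `CC[N:5]1[N:4](C)[N:9](C)[C:6](Cl)=[CH:8]1` respectively, with a five-membered ring of N5, N4, N9, C6 and C8 and no formal charges. Two bonds are new on that side in both members: N9-C6 and N5-C8. No bond is gone outright. The triple bond C6-C8 is drawn double on the right-hand side, and N9-N4 drops to a single bond. The changed group sits on C6 on both sides, directly on an atom whose bonds change: on the alkyne carbon at the left, and on the ring carbon bonded to N9 at the right.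

Reaction energies are ranked with their signs, the more negative being the lower, and not ranked at 1.0 kcal/mol or less apart; only the medium changes; the reaction energies stay electronic and at B3LYP-D3(BJ)/def2-SVP; structures are not part of the comparison: reactants and products are the gas-phase ones in both media; a reaction energy is, for both members, the difference between the separate, relaxed molecules of the two sides, left-hand side subtracted from right-hand side.

The trifluoromethyl member's reaction energy in the gas phase amounts to -62.0 kcal/mol, the chloro member's to -60.4 kcal/mol; the difference comes to 1.6 kcal/mol, and the lower value belongs to the trifluoromethyl member.

In a conductor-like polarizable continuum model of toluene the trifluoromethyl member shows a reaction energy of -59.5 kcal/mol, the chloro member one of -57.8 kcal/mol: the trifluoromethyl member is lower in reaction energy by 1.7 kcal/mol.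

The difference, the chloro member's reaction energy less the trifluoromethyl member's, is itself a reaction energy: that of a formal exchange, the chloro member's reaction run forwards and the trifluoromethyl member's run backwards.

As the medium changes, the trifluoromethyl member's reaction energy shifts by +2.5 kcal/mol, the chloro member's by +2.6 kcal/mol; the difference between the two changes by 0.1 kcal/mol, from +1.6 kcal/mol to +1.7 kcal/mol.

For 570 pairs from 377 reactions of the class, this change of medium shifts a reaction energy by 3.7 kcal/mol and the difference within a pair by 0.8 kcal/mol, median sizes; in eight pairs out of ten the difference changes by at most 1.7 kcal/mol; of 447 pairs with a lower member in the gas phase, that member is still the lower in the conductor-like model of toluene in 423, the other one in none, and the call is too close in 24; that count includes this pair.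

If the pair is a new one of this class, the difference in the conductor-like model of toluene can be put equal to the one in the gas phase, a rule that is off by 1.7 kcal/mol or less eight times out of ten; the lower member stays the lower in 423 of 447 pairs that can be ranked; the 0.8 kcal/mol of a difference compares with 3.7 kcal/mol for a reaction energy on its own: at least double; the 1.7 kcal/mol reflects how the differences scatter, not how accurate the continuum model is.

Carried over unchanged, this pair's difference would be off by 0.1 kcal/mol, within the 1.7 kcal/mol allowed; in the gas phase as in the conductor-like model of toluene, the lower reaction energy belongs to the trifluoromethyl member.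

How often such an estimate holds was counted on some computed cases of the class; for further cases it may hold less often.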